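`CC(C)(C)c1cs[c:4]([N:3]=[N+:2]=[N-:1])[n:7]1>>CC(C)(C)c1cs[c:4]2[n:3][n:2][n:1][n:7]12`

`FC(F)(F)c1cs[c:4]([N:3]=[N+:2]=[N-:1])[n:7]1>>FC(F)(F)c1cs[c:4]2[n:3][n:2][n:1][n:7]12`

The two reactions drawn here belong to one class: read from left to right, each is an azide-tetrazole ring closure.

What stays the same in the tert-butyl member and the trifluoromethyl member: each starts from a thiazole, a five-membered ring holding one sulfur, one nitrogen and three carbons, with an azide on one ring carbon. N7 is the ring nitrogen. C4 is the ring carbon between N7 and the sulfur, and it carries the azide. Reading the azide outward from the ring: N3 sits on C4, N2 is the central atom with the formal plus charge, and N1 is the terminal atom with the formal minus charge. N3 and N7 are therefore both neighbours of C4. In both members the one bond drawn as new is N7-N1, and no bond is drawn as breaking. The new ring runs C4, N3, N2, N1, N7. One thing differs between the members: the group on the ring carbon bonded to N7, tert-butyl in one and trifluoromethyl in the other. That carbon is unlabelled and gains no bond itself; it sits right next to N7, an atom that gains a bond. Each product has two fused five-membered rings, the thiazole and a tetrazole, and the group stays on its carbon.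

The kind of energy and the level stay the same throughout: electronic energy, at B3LYP-D3(BJ)/def2-SVP; both media use one set of geometries, optimised in the gas phase; the two barriers have the same kind of zero: the reactant at its lowest located minimum; gaps of 1.0 kcal/mol or less are left uncalled. In the gas phase one finds a barrier of 23.3 kcal/mol for the tert-butyl member and of 26.4 kcal/mol for the trifluoromethyl member: the two lie 3.1 kcal/mol apart, and the tert-butyl member has the lower barrier. In a conductor-like polarizable continuum model of acetonitrile, the tert-butyl member has a barrier of 22.4 kcal/mol and the trifluoromethyl member one of 25.7 kcal/mol: the two lie 3.3 kcal/mol apart, and the tert-butyl member has the lower barrier. The tert-butyl member's barrier moves by -0.9 kcal/mol from the gas phase to the conductor-like model of acetonitrile, the trifluoromethyl member's by -0.7 kcal/mol: the gap (the trifluoromethyl member's barrier less the tert-butyl member's) goes from +3.1 kcal/mol to +3.3 kcal/mol and so moves by 0.2 kcal/mol. Taking the counted pairs of the class together, 442 pairs of 386 reactions, the median size of a barrier's move is 1.0 kcal/mol, that of a gap's move 0.3 kcal/mol; 0.5 kcal/mol or less is the move of eight gaps in ten; counted over the 85 pairs whose gap is called in the gas phase: the same order in the conductor-like model of acetonitrile in 62, the other order in none, too close to call in 23; the count takes in this pair too. If a further pair of this class is in question, the estimate of the gap in the conductor-like model of acetonitrile is the gap in the gas phase, to within 0.5 kcal/mol in eight cases of ten; against a gap's 0.3 kcal/mol, a barrier's own median move is 1.0 kcal/mol: twice as much or more; these numbers leave aside how near the continuum model comes to the truth. This pair's gap moves by 0.2 kcal/mol, within the allowance of 0.5 kcal/mol; the order of the two holds, with the tert-butyl member the lower in the gas phase as in the conductor-like model of acetonitrile.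

How often such an estimate holds was counted on some computed cases of the class; for further cases it may hold less often.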